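Every bond in this molecule stays in place, and each ring keeps its atoms from the start of the step to its end. Here is the drawing: `[cH:9]1[nH]c2ncc([cH:4][c:2]2[c:7]1-[c:6]1[cH:5]ccc[c:8]1[C:3]#N)-c1cn(nc1)C`. Look at C6-C7, the single bond between the benzene ring and the five-membered ring of the fused system; the methyl-bearing pyrazole hangs from the six-membered ring, far from that bond.

What kind of motion is this? The motion is a biaryl-type turn through the plane. And what sits beside the bond? Around C6-C7, C8 bears a cyano group, C5 bears a hydrogen, C2 belongs to a fused ring and C9 bears a hydrogen. Going through the plane brings C8 past C9 and C5 past C2. The source of both geometries and energies is OrbMol v2 (a neural network potential).

The forecaster took the start to be twisted, since conjugation across C6-C7 seemed to favour flatness only weakly while a pair of contacts opposed it. The contact of the cyano carbon C3 with H9 was judged moderate, on the reasoning that the exterior angles of a five-membered ring splay outward and that the cyano group is slim near its root. The contact of H5 with H4 struck the forecaster as the real one, with H4 on the six-membered ring pointing at the incoming aryl ring, much as in a simple aryl-substituted indole. Together these contacts seemed to make the flat form cost more than in an unsubstituted aryl indole but far less than in a doubly ortho-substituted biaryl, with splayed angles, slightly bent rings and some regained conjugation offering relief. The forecaster also considered this the easier of the flat forms, with the cyano group kept away from the peri hydrogen, and dismissed the pyrazole and methyl groups as too remote to matter.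

On what scale do you read the heights? The measure is gas-phase electronic energy, from the first minimum, unless said otherwise. The turn crosses a saddle point 3.3 kcal/mol above the start in electronic energy, and the same passage carries a free energy barrier of 3.9 kcal/mol at 298 K (low modes treated after Grimme). The barrier comes from a single starting conformer. For the barrier in electronic energy the forecast was 3.2 kcal/mol, 0.1 kcal/mol too low. How do the two ends compare? End minus start is 0.1 kcal/mol in electronic energy, too little to call one the lower. The free energy of the step at 298 K comes to 0.0 kcal/mol.

What does the shape do along the way? The twist of one ring against the other is about 40° in the first minimum, 0° at the transition state and about 40° in the second minimum. The forecast of 46° for the twist at the start was about 6° too wide. And the contacts? At the saddle point, where C8 meets C9, C3···H9 is down to 2.31 Å. Where C5 passes C2, H5···H4 closes to 1.81 Å in the transition structure. And the bond itself? C6-C7 keeps the value 1.47 Å from start to end. The potential mimics ωB97M-V in def2-TZVPD. Which passage lies outside this account? The passage with C8 facing C2 was not computed.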